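Which bonds have to be made and broken in `C[C:6]1=[CH:8][CH:4]=[CH:1]C1.N#C[CH:2]=[CH2:7]>>C[C@@:6]12C[C@@H:1]([CH:4]=[CH:8]1)[CH2:7][C@@H:2]2C#N`, and what can be said about the barrier of this step?

As drawn, from left to right, this step is a Diels-Alder reaction.

Two bonds form, C6-C2 and C1-C7, and four others change order. C8-C4 rises to a double bond, while C6-C8, C4-C1 and C2-C7 each drop to a single bond.

Now let us place those labels on the molecules. The diene is `C[C:6]1=[CH:8][CH:4]=[CH:1]C1`, a five-membered carbon ring with one double bond between C6 and C8 and another between C4 and C1. Its fifth ring atom is an unlabelled methylene carbon, joined to both C1 and C6. C6 and C1 are the two ends of the diene: C6 carries a methyl group and C1 carries one hydrogen. The inner carbons, C8 and C4, carry one hydrogen each.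

The other molecule is `N#C[CH:2]=[CH2:7]`, with a double bond between two carbons. C2 carries the cyano group and one hydrogen, and C7 is the methylene end. The drawing therefore joins the methyl-bearing carbon to the cyano-bearing carbon, and C1 to the methylene end.

At the saddle point the reacting atoms form a ring of six atoms, and the transition state is the exo one.

The product `C[C@@:6]12[CH:8]=[CH:4][C@@H:1]([CH2:7][C@@H:2]1C#N)C2` is a bridged bicycle. The unlabelled methylene now spans C1 and C6, C6 bears four carbons, one of them the methyl group, and the cyano group stays on C2, right beside C6.

Both barriers are electronic energies in the gas phase, counted from the separated molecules, on geometries from B3LYP-D3(BJ)/def2-SVP.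

Between B3LYP-D3(BJ)/def2-SVP and B3LYP-D3(BJ)/def2-TZVP this step's barrier moves by +3.6 kcal/mol: from 6.3 kcal/mol to 9.9 kcal/mol.

Over 3,831 steps of the class, computed alike, that change has a median of +4.1 kcal/mol; its middle eight tenths run from +3.3 kcal/mol to +5.1 kcal/mol: this step lies inside that span.

For a next step of this class computed alike: add the class's median to the barrier at B3LYP-D3(BJ)/def2-SVP and allow for 1.0 kcal/mol: so near the sum came to the barrier at B3LYP-D3(BJ)/def2-TZVP in eight of ten or more of these steps.

On this step itself 6.3 kcal/mol with the median added gives 10.4 kcal/mol, 0.5 kcal/mol from the 9.9 kcal/mol at B3LYP-D3(BJ)/def2-TZVP: within that allowance.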